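`C=[c:5]1[c:1](=O)/[c:9]1=[CH:4]/N`

One bond has to be made, C5-C4, and one has to be broken, C1-C5. The drawn reaction of the amino member is `C=[c:5]1[c:1](=O)/[c:9]1=[CH:4]/N>>C=[C:5]1[CH:4](N)[C:9]1=[C:1]=O`, and that of the methyl member is `C=[c:5]1[c:1](=O)/[c:9]1=[CH:4]/C>>C=[C:5]1[CH:4](C)[C:9]1=[C:1]=O`. In the reactant, C5, C1 and C9 make up a three-membered ring. C1 carries the oxygen, C5 carries a methylene group outside the ring, and C9 is double-bonded to C4 outside the ring. In the product the three-membered ring is made of C5, C4 and C9, and C1 stands outside it as part of a ketene unit on C9. The four reacting atoms form a ring of four at the saddle point.

The one thing that differs between the two reactants is the group on C4: an amino group in `C=[c:5]1[c:1](=O)/[c:9]1=[CH:4]/N`, a methyl group in `C=[c:5]1[c:1](=O)/[c:9]1=[CH:4]/C`. C4 is an atom that receives the new bond, so the change sits directly on a reacting atom. What does this swap do to the barrier? How close has C4 come to C5 at each saddle point? Does the bond between C1 and C5 feel the swap at all? Where does each step finish in energy?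

A word on conventions comes before any energy: what follows is electronic energy at B3LYP-D3/TZVP in the gas phase wherever nothing else is named, with each barrier counted from the reactant as the data set optimised it on its own. The energies are the RGD1 data set's own, at B3LYP-D3/TZVP; the set assigned each saddle point to its reaction with a trained classifier and reports no path followed from any of them at a DFT level; bond orders and charges are ours, at B3LYP-D3(BJ)/def2-SVP on the data set's geometries. For the barrier, the calculation gives that the barrier in electronic energy at B3LYP-D3/TZVP in the gas phase (above the reactant as the data set optimised it on its own) of the amino member and that of the methyl member lie 0.8 kcal/mol apart, which counts as about the same.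

Now the two saddle points, set side by side. The group stands on C4. The bond to ask about next is C5-C4, and here the calculation finds that C5-C4 at the transition state of the amino member, 1.67 Å, is shorter than that bond at the transition state of the methyl member, 2.00 Å. For the remaining geometric measures, the calculation finds that the two members are about the same in the C1-C5 distance and the synchronicity, all at the transition state.

How far has each bond changed? On the meaning of the term, bond orders are Wiberg bond orders in the IAO basis, at B3LYP-D3(BJ)/def2-SVP on the data set's geometries. Within the amino member, C5-C4 is further along than C1-C5 at the transition state of the amino member, and within the methyl member, C5-C4 is further along than C1-C5 at the transition state of the methyl member. Averaged over both bonds, the calculation gives that the mean share of their change in bond order that the two forming and breaking bonds have made at the transition state of the amino member, 42%, is larger than that at the transition state of the methyl member, 28%. On position, the transition state of the amino member is central, while the transition state of the methyl member is early.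

The product side remains, and the calculation finds that the reaction energy in electronic energy at B3LYP-D3/TZVP in the gas phase (between the molecules of the two sides, each as the data set optimised it on its own) for the amino member, 1.0 kcal/mol, is higher than that for the methyl member, -8.9 kcal/mol.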